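Take nothing but the drawing: `[N-:9]=[N+:2]=[O:3].CC(C)C[C:6]1=[CH:5]CCC1>>CC(C)C[C@:6]12CCC[C@H:5]1[N:9]=[N:2][O:3]2`. C6 carries an isobutyl group and shares the alkene double bond with C5, and C5 carries one hydrogen. Each of these two carbons also has a methylene neighbour in the ring. The alkene sits in a five-membered carbon ring. The partner is a chain of three atoms with N2 in the middle: N9 carries the formal negative charge, N2 the formal positive charge, and O3 no formal charge. Neither end of that chain carries a substituent.

Compare the two sides of the arrow. Two bonds form, O3-C6 and N9-C5. The drawing settles which end of the chain meets which carbon: O3 meets C6, which bears the isobutyl group, and N9 meets C5, which bears the hydrogen. O3-N2 drops to a single bond. C6-C5 drops to a single bond. On the right of the arrow, N9, N2 and O3 lie in a chain between C5 and C6. The product as drawn holds a new five-membered ring, fused to the carbon ring.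

The step drawn here, read from left to right, is a 1,3-dipolar cycloaddition of nitrous oxide to an alkene. Along the path the bonds change in one stage.

A drawing shows two ends; the way between them has to come from the calculation. For the numbers, energies are given in electronic energy at B3LYP-D3(BJ)/def2-SVP in the gas phase and a barrier is counted from the complex of the two partners, unless something else is named. By bond order is meant the Wiberg bond order in the IAO basis, by charge the IAO charge.

How far is O3 from C6, and N9 from C5, at a point on the climb? 25% into the stretch of the path in which the bonds change, the electronic energy at B3LYP-D3(BJ)/def2-SVP in the gas phase stands at 22.8 kcal/mol above the complex of the two partners; O3-C6 is 2.30 Å long (bond order 0.15), N9-C5 is 2.19 Å long (0.23).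

Where does the transition state lie? The transition state lies at 41% of the stretch of the path in which the bonds change.

Is that early or late, judged by the bond orders? Early or late is judged here by the bond orders: on average the two forming bonds have come 37% of their way at the transition state (early under 40%, late over 60%), which makes it early; the place on the way, in per cent of the stretch, is a second measure.

How high is that saddle point? The climb comes out as a 25.1 kcal/mol barrier in electronic energy above the complex of the two partners at B3LYP-D3(BJ)/def2-SVP in the gas phase, and as a 29.4 kcal/mol barrier in electronic energy above the complex of the two partners at ωB97M-V/def2-TZVP//B3LYP-D3(BJ)/def2-SVP in the gas phase.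

Now back to C5 and C6, the carbons of the former double bond. How long are O3-C6 and N9-C5 near the close of the stretch? 97% into the stretch of the path in which the bonds change, the electronic energy at B3LYP-D3(BJ)/def2-SVP in the gas phase stands at 1.0 kcal/mol below the complex of the two partners; O3-C6 is 1.61 Å long (bond order 0.80), N9-C5 is 1.51 Å long (0.95).

At 97% of that stretch the path is not yet at its end: the energy there lies 5.0 kcal/mol above the minimum at the product end of the path. The step as a whole comes out with a reaction energy of -6.0 kcal/mol in electronic energy between the minima at the two ends of the path at B3LYP-D3(BJ)/def2-SVP in the gas phase.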